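I start with what is drawn. The reactant is `CC(=O)N(C)NC(N)=O`, with labels `C[C:1](=O)[N:9](C)N[C:8](N)=[O:4]`. C1 is the acetyl carbon. It carries a methyl group and its own carbonyl oxygen. N9 is bonded to C1, to a methyl group and to the second nitrogen of the chain. That second nitrogen is bonded to C8. C8 carries an amino group and is double-bonded to O4.

Now the product, `C[C:1](=O)[O:4][C:8]1(N)N[N:9]1C`. The acetyl group sits on O4. C8, N9 and the nitrogen between them make a ring of three atoms. I list what must happen. N9-C8 forms. C1-O4 forms. N9-C1 breaks. C8-O4 drops to a single bond. The four reacting atoms, C1, N9, C8 and O4, make a ring of four atoms at the transition state.

What would one expect from the structures alone? The forecaster pictured an acetyl shift joined to a ring closure. It reasoned that O4 would attack C1 while N9 lets go of the acetyl group. The forecaster thought that only a freed N9 would close onto C8, so it expected the cleavage to come clearly earlier than the closure. It therefore expected a single transition state with two recognizable stages along the path. The forecaster judged the acetyl shift to be the cheap part and expected the closure of the small ring to be the costly part. It reasoned that the product should lie well above the reactant, so the transition state should be late. The barrier was expected to be high, since the forecaster thought both carbonyl groups would give up their stabilisation by the neighbouring nitrogens.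

Now I walk the path. I need conventions before any value. For the energies, energies are given in electronic energy at B3LYP-D3(BJ)/def2-SVP in the gas phase, unless something else is named, and a barrier is counted from the minimum at the reactant end of the path. For the bonds, the charges are IAO charges and the bond orders are of Wiberg's kind, in the IAO basis.

I pick a point on the way up and look at all three bonds around N9 and C1. The calculation gives a clear snapshot: 24% into the stretch of the path in which the bonds change, the electronic energy at B3LYP-D3(BJ)/def2-SVP in the gas phase stands at 68.5 kcal/mol above the minimum at the reactant end of the path; N9-C8 is 1.58 Å long (bond order 0.60), C1-O4 is 1.94 Å long (0.31), N9-C1 is 1.64 Å long (0.69).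

How high is the top? The calculation gives a 70.6 kcal/mol barrier in electronic energy above the minimum at the reactant end of the path at B3LYP-D3(BJ)/def2-SVP in the gas phase. On the same geometry the calculation gives a 66.3 kcal/mol barrier in electronic energy above the minimum at the reactant end of the path at ωB97M-V/def2-TZVP//B3LYP-D3(BJ)/def2-SVP in the gas phase. On the height: the blind forecast of 58.0 kcal/mol for the barrier in electronic energy above the minimum at the reactant end of the path at B3LYP-D3(BJ)/def2-SVP in the gas phase came out 12.6 kcal/mol too low.

Where does that top lie among the bond changes? On the position: the blind forecast that the transition state would be late does not hold: judged by how far the bond changes have come, the transition state is central.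

I move past the top. I look again at the acetyl carbon and at the small ring. By the calculation, 50% into the stretch of the path in which the bonds change, the electronic energy at B3LYP-D3(BJ)/def2-SVP in the gas phase stands at 60.9 kcal/mol above the minimum at the reactant end of the path; N9-C8 is 1.44 Å long (bond order 0.88), C1-O4 is 1.46 Å long (0.82), N9-C1 is 2.12 Å long (0.17).

Next question: how do the two bonds at the acetyl carbon behave relative to each other? The calculation says that along the path N9-C1 and C1-O4 change together.

Then the sequence of cleavage and ring closure at N9. On that sequence: the blind forecast that N9-C1 would change before N9-C8 along the path has the numbers leaning against it: they put N9-C8 ahead, though not by enough on every measure for a firm call.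

One question remains, the overall shape of the path. On the shape: the forecast that the path would run in two stages holds: the path runs in two stages through a single transition state, with no minimum between them.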